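`C/[C:1](c1ccc(C#N)cc1)=[S+:4]\[O-:8].FC(F)(F)[C:2]#[CH:3]`

On C1 of `C/[C:1](c1ccc(C#N)cc1)=[S+:4]\[O-:8]` sit a methyl group and a phenyl ring, and this ring carries a cyano group para to C1. C1 is doubly bonded to S4, which bears a formal positive charge, and S4 holds O8, which bears a formal negative charge. As drawn, the aryl ring stands trans to O8 across the carbon-sulfur double bond, and the methyl group stands cis to O8. The second molecule, `FC(F)(F)[C:2]#[CH:3]`, has a triple bond between C2 and C3. C2 carries a trifluoromethyl group, and C3 is the terminal carbon, with one hydrogen on it.

The two molecules join at both ends of the chain C1, S4, O8. In the same step, C1-C2 forms between the aryl-bearing carbon and the trifluoromethyl-bearing carbon, and O8-C3 forms between the oxygen and the terminal carbon. C1-S4 drops to a single bond, and C2-C3 drops to a double bond. At the transition state, the reacting atoms C1, C2, C3, O8 and S4 form a ring of five atoms.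

The product is `C[C@:1]1(c2ccc(C#N)cc2)[S:4][O:8][CH:3]=[C:2]1C(F)(F)F`. Its ring has five atoms and runs from C1 to S4, on to O8, on to C3, on to C2 and back to C1. Sulfur and oxygen stand side by side in this ring, and both are formally neutral. C1 is a saturated stereocentre with four different neighbours: the methyl group, the aryl ring, S4 and C2. The trifluoromethyl group stays on C2, directly next to C1, and the hydrogen stays on C3, directly next to O8. The cyano group stays at the para position of the aryl ring, outside the new ring.

For this reaction's class there is a card, counted over 33 reactions that we computed ourselves; as drawn, each is a 1,3-dipolar cycloaddition of a sulfine (a thiocarbonyl oxide) to an alkyne, and each has a path that joins its two ends; all of them are computed here along the path that bonds the substituted carbon of the alkyne to the carbon end of the dipole, and vary in the group trans to the oxygen on the thiocarbonyl S-oxide's methyl-bearing carbon and in the group on the triple bond; of this reaction the same holds, and the card was counted without it. At ωB97M-V/def2-TZVP//B3LYP-D3(BJ)/def2-SVP in the gas phase, all energies are electronic; a barrier counts from the separated molecules. The card's barriers have a median of 19.5 kcal/mol, which is the card's estimate for this reaction; eight of ten lie between 17.0 kcal/mol and 23.7 kcal/mol. As an estimate for a member left out, the median of the others has a mean absolute error of 1.9 kcal/mol; for 64% of the members it lies within two kcal/mol. For this reaction the calculation gives a barrier of 17.6 kcal/mol. That lies inside the span of the card's middle eight tenths. The estimate came out 1.9 kcal/mol too high, a miss about as large as the card's mean error of 1.9 kcal/mol. At the saddle point, for C1-C2 the card's middle eight tenths run from 2.32 Å to 2.54 Å; the median of all, 2.41 Å, is the estimate; the calculated length, 2.39 Å, lies 0.02 Å from it; for O8-C3 the card's middle eight tenths run from 1.90 Å to 2.04 Å; the median of all, 1.97 Å, is the estimate; the calculated length, 2.00 Å, lies 0.03 Å from it. C1-C2 is the longer of the two forming bonds in the card's estimate and in the calculation alike. Judged by how far the bond changes have come, the transition state is early.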